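Note to self, reading the groups around the reacting atoms in `COC(C[CH2:1][N+:2]#[C-:8])OC>>COC(C[CH2:1][C:8]#[N:2])OC`: C1 is a methylene carbon bearing two hydrogens, N2 and a second, unlabelled methylene, and N2 is bonded to C1 and C8 and to nothing else. The step drawn here, read from left to right, is a rearrangement of an isocyanide to a nitrile.

One molecule stands on the left, one on the right, and the two have the same atoms. The reactant is built on an open three-carbon chain. At one end stands the isocyano group, with N2 triple-bonded to C8, drawn with a formal plus charge on N2 and a formal minus charge on C8. C8 is terminal: it carries no hydrogen and no substituent, and its one neighbour is N2. At the other end of the chain stands an acetal carbon with one hydrogen and two methoxy groups. The unlabelled methylene lies between that carbon and C1, so the acetal carbon is two bonds away from C1 and three bonds away from N2.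

Two bonds change: C1-C8 forms and C1-N2 breaks. Both are bonds at C1. Its two hydrogens and its bond to the chain are drawn the same on both sides, and its fourth bond goes to N2 on the left and to C8 on the right. The nitrogen-carbon triple bond is drawn on both sides of the arrow, so N2 and C8 stay bonded to each other. Neither methoxy group has a bond that changes, and the acetal carbon keeps all its drawn neighbours.

New in the product is the C1-C8 bond: C8 now bears C1 and the triple bond, N2 is the terminal atom with no other neighbour, and the formal charges are gone, leaving a cyano group on C1.

In this class one molecule passes through the saddle point; level, geometries and harmonic frequencies: B3LYP-D3(BJ)/def2-SVP; an ideal gas, 298.15 K, 1 atm; barriers count from the reactant at its lowest located minimum. From electronic to Gibbs free energy a barrier adds three changes: zero-point energy, thermal enthalpy, and entropy times minus the temperature. This reaction's barrier: 43.1 kcal/mol in electronic energy, 41.4 kcal/mol in free energy; the correction is -1.7 kcal/mol. 192 reactions of the class are counted: their median correction is -1.5 kcal/mol, and four of five run from -1.9 kcal/mol to -1.3 kcal/mol; here it lies inside that range. A margin of 0.4 kcal/mol around the electronic barrier less 1.5 kcal/mol took in at least four in five of these reactions: keep it for a further reaction. For this reaction the median correction gives 41.6 kcal/mol, the computed barrier 41.4 kcal/mol: a gap of 0.2 kcal/mol, inside the margin.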